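At the reactant end of the path we have two molecules, each with all its drawn bonds in place: the alcohol `CCCCO` and the carbonyl partner `COCC=O`. Labelled on the reacting atoms, the whole change is `CCC[CH2:8][OH:1].COC[CH:9]=[O:4]>>CCC[CH:8]=[O:1].COC[CH2:9][OH:4]`.

As drawn, from left to right, this step is an uncatalysed transfer of two hydrogens from an alcohol to a carbonyl group.

In the alcohol, C8 carries a propyl chain, H8, a second hydrogen that stays put, and O1, and O1 carries H1. In the partner, C9 carries a methoxymethyl group and one hydrogen of its own, and it is double-bonded to O4. The drawing holds only these two molecules, with no third species in it.

The bookkeeping is plain: H8 has to move from C8 to C9, and H1 has to move from O1 to O4. C8 and C9 are the two carbons that trade H8, and O1 and O4 are the two oxygens that trade H1. Two bonds break, H8-C8 and O1-H1. Two bonds form, H8-C9 and H1-O4. C8-O1 rises to a double bond and C9-O4 drops to a single bond. The molecules drawn on the right are `CCCC=O` and `COCCO`. Read across, the alcohol has become a carbonyl compound and the carbonyl partner has become an alcohol.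

Before any numbers, a word on what they mean: energies are given in electronic energy at B3LYP-D3(BJ)/def2-SVP in the gas phase, unless something else is named, and a barrier is counted from the complex of the two partners. For the bonds, the bond orders are of Wiberg's kind, in the IAO basis. Along the path the bonds change in one stage.

The four bonds to look at are those that touch H8 and H1: H8-C9, H1-O4, H8-C8 and O1-H1. Once 3% of the stretch of the path in which the bonds change lies behind, the electronic energy at B3LYP-D3(BJ)/def2-SVP in the gas phase has come to 10.6 kcal/mol above the complex of the two partners; H8-C9 measures 1.85 Å (bond order 0.06), H1-O4 measures 1.66 Å (0.10), H8-C8 measures 1.11 Å (0.87), O1-H1 measures 0.98 Å (0.77).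

Where does the transition state lie on the path? 49% of the stretch of the path in which the bonds change lies before the transition state.

How far have the bond changes come there? Judged by how far the bond changes have come at the transition state, 49% on average (under 40% early, over 60% late), the transition state is central; the per cent of the stretch says where it lies on the way, which is another measure.

How high is that transition state? The calculation gives a 27.2 kcal/mol barrier above the complex of the two partners, in electronic energy at B3LYP-D3(BJ)/def2-SVP in the gas phase. Beside it stands a 32.2 kcal/mol barrier above the complex of the two partners, in electronic energy at ωB97M-V/def2-TZVP//B3LYP-D3(BJ)/def2-SVP in the gas phase.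

Now back to the same four bonds, with H8 and H1 in view once more. Once 51% of the stretch of the path in which the bonds change lies behind, the electronic energy at B3LYP-D3(BJ)/def2-SVP in the gas phase has come to 26.9 kcal/mol above the complex of the two partners; H8-C9 measures 1.29 Å (bond order 0.51), H1-O4 measures 1.18 Å (0.46), H8-C8 measures 1.37 Å (0.41), O1-H1 measures 1.21 Å (0.41).

The point at 51% of that stretch is not the path's end: its energy stands 29.3 kcal/mol above the minimum at the product end of the path. The step comes out with a -2.4 kcal/mol reaction energy between the minima at the two ends of the path, in electronic energy at B3LYP-D3(BJ)/def2-SVP in the gas phase.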